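`FC(F)(F)c1ccc(-c2cc[c:9]([N:6]=[N+:5]=[N-:2])[n:7]c2)cc1`

The azide chain N6, N5, N2 stands on C9 of a pyridine ring, with the formal positive charge on N5 and the formal negative charge on the terminal atom N2. C9 is bonded to the ring nitrogen N7. Past N7 and one further ring carbon, the pyridine carries a phenyl group with a trifluoromethyl group at its para position.

What does the step do to these atoms? As drawn, it reads `FC(F)(F)c1ccc(-c2cc[c:9]([N:6]=[N+:5]=[N-:2])[n:7]c2)cc1>>FC(F)(F)c1ccc(-c2cc[c:9]3[n:6][n:5][n:2][n:7]3c2)cc1`. The step drawn here, read from left to right, is an azide-tetrazole ring closure. N7-N2 is the new bond, and no bond breaks. The product has a five-membered ring fused to the pyridine ring.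

What should the climb cost? The forecaster expected two charges on the barrier. It reasoned that the azide would have to turn N2 toward N7 from a resting rotamer that faces away, but it was mistaken about that rotamer, as such an azidopyridine rests with the azide chain already on the side of the ring nitrogen. It reasoned as well that the aryl group would draw electron density from the ring and weaken N7 as a nucleophile, which should raise the barrier slightly.

Where should the step end? The forecaster judged that the closed form would gain a new sigma bond and a five-membered ring at the expense of the open azide. It argued that no polar surroundings would help the more dipolar closed form, so the two forms should lie close. It expected the closed form to end somewhat below the azide, and it thought the aryl group would trim that preference.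

How high is the barrier?

Barriers are counted from the reactant at its lowest located minimum; unless something else is named they are given in electronic energy, in the gas phase, at ωB97M-V/def2-TZVP//B3LYP-D3(BJ)/def2-SVP. The calculation arrives at a barrier of 20.4 kcal/mol in electronic energy above the reactant at its lowest located minimum at ωB97M-V/def2-TZVP//B3LYP-D3(BJ)/def2-SVP in the gas phase. The blind forecast of 24.0 kcal/mol for the barrier in electronic energy above the reactant at its lowest located minimum at ωB97M-V/def2-TZVP//B3LYP-D3(BJ)/def2-SVP in the gas phase came out 3.6 kcal/mol too high.

Where else can the count begin? The path has a starting point of its own, and from there the climb comes to a barrier of 20.4 kcal/mol in electronic energy above the minimum at the reactant end of the path at ωB97M-V/def2-TZVP//B3LYP-D3(BJ)/def2-SVP in the gas phase.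

What do other levels make of the same structures? Keeping the structures of the saddle point and of the minima on both sides as B3LYP-D3(BJ)/def2-SVP gave them, the barrier in electronic energy above the reactant at its lowest located minimum in the gas phase is 20.9 kcal/mol at B3LYP-D3(BJ)/def2-SVP, 21.1 kcal/mol at PBE0-D3(BJ)/def2-SVP, 21.3 kcal/mol at ωB97X-D/6-311+G(d,p) and 20.4 kcal/mol at ωB97M-V/def2-TZVP. Two shifts stand against the level of the geometry. In electronic energy in the gas phase, the change from B3LYP-D3(BJ)/def2-SVP to PBE0-D3(BJ)/def2-SVP//B3LYP-D3(BJ)/def2-SVP moves the barrier, counted from the reactant at its lowest located minimum, by 0.2 kcal/mol, which counts as about the same. In electronic energy in the gas phase, the change from B3LYP-D3(BJ)/def2-SVP to ωB97X-D/6-311+G(d,p)//B3LYP-D3(BJ)/def2-SVP moves the barrier, counted from the reactant at its lowest located minimum, by 0.3 kcal/mol, which counts as about the same.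

Where does the step lead? The calculation shows a reaction energy of 2.2 kcal/mol in electronic energy between the minima at the two ends of the path at B3LYP-D3(BJ)/def2-SVP in the gas phase. The path ends with a reaction energy of -3.7 kcal/mol in electronic energy between the minima at the two ends of the path at ωB97M-V/def2-TZVP//B3LYP-D3(BJ)/def2-SVP in the gas phase. The step also has a reaction energy of -3.7 kcal/mol in electronic energy between the separate, relaxed molecules of the two sides at ωB97M-V/def2-TZVP//B3LYP-D3(BJ)/def2-SVP in the gas phase. The blind forecast of -4.0 kcal/mol for the reaction energy in electronic energy between the separate, relaxed molecules of the two sides at ωB97M-V/def2-TZVP//B3LYP-D3(BJ)/def2-SVP in the gas phase came out 0.3 kcal/mol too low, which counts as a hit.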